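`N#Cc1ccc([C:2](/[CH:9]=[CH:7]\[CH:5]=[CH2:4])=[CH2:6])cc1`

Let us start with the bonds. C4-C6 forms, and it is the only new bond. Around it the three double bonds trade places with the single bonds between them: C4-C5 drops to a single bond, C5-C7 rises to a double bond, C7-C9 drops to a single bond, C9-C2 rises to a double bond, and C2-C6 drops to a single bond. We draw the open triene as `N#Cc1ccc([C:2](/[CH:9]=[CH:7]\[CH:5]=[CH2:4])=[CH2:6])cc1` and the closed product as `N#Cc1ccc([C:2]2=[CH:9][CH:7]=[CH:5][CH2:4][CH2:6]2)cc1`. C2 carries the aryl ring with the cyano group on both sides of the arrow, and that ring takes no part in the bond changes. C4 and C6 are the two methylene ends of the chain, and once they are joined the product holds a six-membered carbocycle with two double bonds left in it.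

Now we need an energy, and a convention for it: energies are given in electronic energy at B3LYP-D3(BJ)/def2-SVP in the gas phase, unless something else is named, and a barrier is counted from the reactant at its lowest located minimum. The saddle point and the minima on both sides were optimised there, and each of the other levels is a single point on those structures. How far does the barrier of this one ring closure differ from level to level?

We take the shifts before the barriers. With the dispersion term left out of the name, going from B3LYP-D3(BJ)/def2-SVP to B3LYP/def2-SVP//B3LYP-D3(BJ)/def2-SVP, in electronic energy in the gas phase, moves the barrier, counted from the reactant at its lowest located minimum, by 0.4 kcal/mol, which counts as about the same. With the other basis set written behind the same functional name, going from B3LYP-D3(BJ)/def2-SVP to B3LYP-D3(BJ)/6-31G(d)//B3LYP-D3(BJ)/def2-SVP, in electronic energy in the gas phase, moves the barrier, counted from the reactant at its lowest located minimum, by 0.0 kcal/mol, which counts as about the same. Next on the board, going from B3LYP-D3(BJ)/def2-SVP to M06-2X/6-311+G(d,p)//B3LYP-D3(BJ)/def2-SVP, in electronic energy in the gas phase, raises the barrier, counted from the reactant at its lowest located minimum, by 2.7 kcal/mol. And for the remaining name, going from B3LYP-D3(BJ)/def2-SVP to PBE0-D3(BJ)/def2-SVP//B3LYP-D3(BJ)/def2-SVP, in electronic energy in the gas phase, lowers the barrier, counted from the reactant at its lowest located minimum, by 1.3 kcal/mol.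

What are the barriers themselves, in that same order of levels? In the calculation, keeping the structures of the saddle point and of the minima on both sides as B3LYP-D3(BJ)/def2-SVP gave them, the barrier in electronic energy above the reactant at its lowest located minimum in the gas phase is 23.8 kcal/mol at B3LYP-D3(BJ)/def2-SVP, 24.2 kcal/mol at B3LYP/def2-SVP, 23.8 kcal/mol at B3LYP-D3(BJ)/6-31G(d), 26.5 kcal/mol at M06-2X/6-311+G(d,p) and 22.5 kcal/mol at PBE0-D3(BJ)/def2-SVP.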